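What lay in front of the forecaster was a drawing and the list of bonds that change. No energy, no distance and no bond order from the calculation were in sight. Nothing in a drawing says how high the climb is, how long the new bonds are at the top of it, or how far along the path that top lies.

The step as drawn is `CC[N+:9](=[CH2:7])[O-:4].FC(F)[C:1]#[CH:5]>>CC[N:9]1[CH2:7][C:1](C(F)F)=[CH:5][O:4]1`. The step drawn here, read from left to right, is a 1,3-dipolar cycloaddition of a nitrone to an alkyne. Partner A is `[CH2:7]=[N+:9]([O-:4])CC`, which bears O4, C7 and N9, and partner B is `[CH:5]#[C:1]C(F)F`, which bears C1 and C5.

Start with what the drawing gives away. In partner A, N9 carries an ethyl group and a formal plus charge. It is double-bonded to the methylene carbon C7 and single-bonded to O4, which carries a formal minus charge. So the two ends of this three-atom unit are C7 and O4. In partner B, a triple bond joins C1 and C5. C1 carries the difluoromethyl group, and C5 is the terminal carbon with its one hydrogen. Two bonds form: C7-C1 and O4-C5. The product is a neutral ring of five atoms that runs N9, C7, C1, C5, O4 and back to N9. In that ring C7-N9 drops to a single bond, and C1 and C5 are joined by a double bond.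

The forecaster reasoned that the difluoromethyl group would pull electrons out of the triple bond. It reasoned that this pull would lower the empty orbital of the alkyne and ease the barrier. It also expected that bending the linear alkyne would cost some energy. From these two opposing effects it guessed a figure for the barrier.

The forecaster then turned to the two new bonds. It expected C7-C1 to be the shorter one at the transition state, since charge moving toward the fluorinated carbon should drive that bond. It reasoned that O4-C5 should stay the longer one, because it mistook oxygen, which in a nitrone is the more nucleophilic end, for the less nucleophilic end, and took C5 for the less electrophilic carbon. The forecaster pictured both bonds as still far from their final lengths. It expected the alkyne to be only modestly bent. It concluded that the transition state should come early on the path.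

Now the calculation. Unless something else is named, an energy here is an electronic energy at ωB97M-V/def2-TZVP on geometries from B3LYP-D3(BJ)/def2-SVP in the gas phase and a barrier is counted from the complex of the two partners. The frontier orbitals of the two partners come up at once. The gap from the HOMO of partner A to the LUMO of partner B at B3LYP-D3(BJ)/def2-SVP, 6.0 eV, is smaller than the gap from the HOMO of partner B to the LUMO of partner A at B3LYP-D3(BJ)/def2-SVP, 7.8 eV.

The saddle point has a single imaginary frequency of 383i cm-1. The path has a single stage.

Reaching that saddle point means reshaping both molecules, and the bill for this can be read partner by partner. The electronic distortion energy of partner A at B3LYP-D3(BJ)/def2-SVP in the gas phase, 11.0 kcal/mol, and that of partner B, 10.1 kcal/mol, are about the same. Set against that bill is an electronic interaction energy of -17.6 kcal/mol between the two distorted partners at the transition state at B3LYP-D3(BJ)/def2-SVP in the gas phase. The 11.0 kcal/mol of electronic energy to distort partner A, the 10.1 kcal/mol of electronic energy to distort partner B and the electronic interaction energy of -17.6 kcal/mol between them add up to the barrier of 3.5 kcal/mol in electronic energy above the separated molecules at B3LYP-D3(BJ)/def2-SVP in the gas phase. The calculation then arrives at a barrier that comes to 14.7 kcal/mol above the complex of the two partners, in electronic energy at ωB97M-V/def2-TZVP//B3LYP-D3(BJ)/def2-SVP in the gas phase. The blind forecast of 15.0 kcal/mol for the barrier in electronic energy above the complex of the two partners at ωB97M-V/def2-TZVP//B3LYP-D3(BJ)/def2-SVP in the gas phase was 0.3 kcal/mol too high, which counts as a hit. The whole step comes with a reaction energy that comes to -49.2 kcal/mol between the minima at the two ends of the path, in electronic energy at ωB97M-V/def2-TZVP//B3LYP-D3(BJ)/def2-SVP in the gas phase.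

Next, the carbon-carbon contact. The optimised structure of the saddle point has C7-C1 measuring 2.23 Å at the transition state. The forecast of 2.20 Å for C7-C1 was 0.03 Å too short, which counts as a hit. The finished ring has C7-C1 measuring 1.51 Å at the product end of the path.

On the oxygen side the saddle point shows O4-C5 measuring 2.06 Å at the transition state. The forecast of 2.35 Å for O4-C5 was 0.29 Å too long. The guess that C7-C1 would be the shorter new bond at the transition state did not hold. The finished ring has O4-C5 measuring 1.35 Å at the product end of the path.

Distances are one measure of how far the atoms have travelled, and the electrons give another. By bond order is meant the Wiberg bond order in the IAO basis, by charge the IAO charge, at B3LYP-D3(BJ)/def2-SVP. The new bonds carry a bond order of 0.32 for C7-C1 at the transition state and a bond order of 0.35 for O4-C5. The bonds of the starting molecules stand at a bond order of 1.42 for C7-N9, a bond order of 2.47 for C1-C5 and a bond order of 1.23 for N9-O4.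

How far have the new bonds come? C7-C1 stands at 31% of its change in bond order, and O4-C5 stands at 30% of its change in bond order. At the transition state, C7-C1 and O4-C5 are about equally far along, with a synchronicity of 0.99 at the transition state.

That leaves the place of the saddle point on the path. The two forming bonds have made 31% of their change in bond order on average at the transition state. The blind forecast that the transition state would be early holds: the transition state is early.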